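`CC(C)(C)/[CH:8]=[CH:7]/C(=[OH+])[C:3](Cl)=[CH2:2]`

The bonds to make and to change are C2-C8, C2-C3 and C7-C8, labelled in the reaction `CC(C)(C)/[CH:8]=[CH:7]/C(=[OH+])[C:3](Cl)=[CH2:2]>>CC(C)(C)[C@H:8]1[CH2:2][C+:3](Cl)C(O)=[CH:7]1`. The step drawn here, read from left to right, is a Nazarov cyclisation. The reactant is a cation with one formal positive charge, drawn on the oxygen of a protonated carbonyl group. That oxygen bears one hydrogen, and the carbonyl carbon, which has no label, carries two alkenyl arms. One arm holds the C2-C3 double bond: C2 is a methylene end with two hydrogens, and C3, attached directly to the carbonyl carbon, bears a chlorine atom. The other arm holds the C7-C8 double bond: C7, attached directly to the carbonyl carbon, bears one hydrogen, and C8 bears one hydrogen and a tert-butyl group. The five carbons C2, C3, the carbonyl carbon, C7 and C8 thus make an open chain with the oxygen on its middle atom, and C2 and C8 are its two ends. C2-C8 forms as a new carbon-carbon single bond. C2-C3 drops to a single bond, and C7-C8 drops to a single bond. The carbon-oxygen bond is drawn double on the left and single on the right. The product `CC(C)(C)[C@@H:8]1[CH:7]=C(O)[C+:3](Cl)[CH2:2]1` holds a new five-membered carbon ring with a double bond between C7 and the oxygen-bearing carbon, which now carries a hydroxyl group. C3 bears the chlorine atom and the formal positive charge, and C8 is a stereocentre with its tert-butyl group. The geometries come from B3LYP-D3(BJ)/def2-SVP; the barriers, electronic energies in the gas phase, count from the reactant at its lowest located minimum. From B3LYP/def2-SVP to B3LYP-D3(BJ)/def2-SVP this step's barrier goes from 18.8 kcal/mol to 17.0 kcal/mol: by -1.8 kcal/mol. In its class, 133 steps computed alike, the same change comes to -1.4 kcal/mol in the median and to between -2.2 kcal/mol and -0.6 kcal/mol in eight of ten: this step lies inside that span. The barrier at B3LYP/def2-SVP with the class's median added came within 0.8 kcal/mol of the barrier at B3LYP-D3(BJ)/def2-SVP in eight of ten or more of these steps: allow for as much on a next step of the class. On this step itself 18.8 kcal/mol with the median added gives 17.4 kcal/mol, 0.4 kcal/mol from the 17.0 kcal/mol at B3LYP-D3(BJ)/def2-SVP: within that allowance; taken as it is, the barrier at B3LYP/def2-SVP misses that at B3LYP-D3(BJ)/def2-SVP by 1.8 kcal/mol; this step is itself among the 133 steps counted.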